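`COc1ccc([C:2]#[N+:9][CH2-:4])cc1.N#C[C:8]#[C:1]C#N`

The bonds to be made are C2-C8 and C4-C1, in the reaction `COc1ccc([C:2]#[N+:9][CH2-:4])cc1.N#C[C:8]#[C:1]C#N>>COc1ccc([C:2]2=[N:9][CH2:4][C:1](C#N)=[C:8]2C#N)cc1`.

As drawn, from left to right, this step is a 1,3-dipolar cycloaddition of a nitrile ylide to an alkyne.

What are the two molecules on the left? The nitrile ylide `COc1ccc([C:2]#[N+:9][CH2-:4])cc1` has a chain of three reacting atoms: C2, N9 and C4. C2 has a triple bond to N9, which bears a formal positive charge, and N9 has a single bond to C4, which bears a formal negative charge. The alkyne `N#C[C:8]#[C:1]C#N` has a triple bond joining C8 and C1.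

What stands on the right? There is one molecule, `COc1ccc([C:2]2=[N:9][CH2:4][C:1](C#N)=[C:8]2C#N)cc1`, with no formal charges. It holds a five-membered ring of four carbons and one nitrogen.

How are the atoms of that ring joined? C2 has a double bond to N9, N9 a single bond to C4, C4 a new single bond to C1, C1 a double bond to C8, and C8 a new single bond to C2.

Which bonds are gone? None is drawn as lost. C8-C1 is drawn triple on the left and double on the right, and the bond between C2 and N9 is likewise drawn triple on the left and double on the right.

What sits at the carbons that take up the new bonds? C2 carries a benzene ring with a methoxy group para to C2. C4 carries two hydrogens and is a methylene carbon. C1 and C8 carry one cyano group each.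

Both levels are run on one set of geometries, from B3LYP-D3(BJ)/def2-SVP; each reaction energy is taken between the separate, relaxed molecules of the two sides; electronic energies in the gas phase are used throughout.

From B3LYP/def2-SVP to B3LYP-D3(BJ)/def2-SVP this step's reaction energy goes from -85.9 kcal/mol to -94.0 kcal/mol, a shift of -8.1 kcal/mol.

Within the class, over 296 counted steps, shifts run from -9.4 kcal/mol to -5.8 kcal/mol in eight cases of ten, with a median of -7.3 kcal/mol; among those counted, this step lies inside that span.

For a further step in this class, take 7.3 kcal/mol off its reaction energy at B3LYP/def2-SVP to estimate the one at B3LYP-D3(BJ)/def2-SVP, give or take 2.1 kcal/mol (how far the span above reaches from its median); such a margin covers the move from one level to the other and says nothing of the error left at the second.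

Worked on this step, -85.9 kcal/mol less 7.3 kcal/mol makes -93.2 kcal/mol, against -94.0 kcal/mol at B3LYP-D3(BJ)/def2-SVP, 0.8 kcal/mol away, inside the margin. This step's reaction energy is better taken from ωB97M-V/def2-TZVP, which on the same geometries gives -101.6 kcal/mol.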